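`[CH:7]#[CH:6].C[B:3](C)[Cl:2]`

What can be trusted before any number? Only what is drawn. B3 carries two methyl groups and Cl2, while C7 and C6 are joined by the triple bond and each bears one hydrogen. The reaction as drawn is `[CH:7]#[CH:6].C[B:3](C)[Cl:2]>>C[B:3](C)/[CH:7]=[CH:6]\[Cl:2]`. As drawn, from left to right, this step is a haloboration of an alkyne, boron and the halogen adding to one side over four centres. Two bonds form, C7-B3 and C6-Cl2, and one breaks, B3-Cl2. Neither alkyne carbon bears any substituent other than hydrogen, and the two methyl groups stay on B3 from one side of the arrow to the other.

What should one expect from these structures alone? The forecaster reasoned that the two methyl groups would weaken boron as a Lewis acid. It expected the grip of boron on the triple bond to suffer for that reason. The forecaster thought chlorine would be a poor group to carry across to C6. It reasoned that nothing at C6 would ease the charge developing there. The forecaster inferred from these points what the barrier above the complex should be. The forecaster expected the attack of B3 on C7 to lead, with C7-B3 starting to form first and B3-Cl2 stretching only then. It assumed that the chlorine would already stand over C6. The path should then run in one stage, with no hidden intermediate. The forecaster expected the saddle to lie near the middle of the path.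

Now to the calculation, with its terms stated first. Barriers are counted from the complex of the two partners; unless something else is named they are given in electronic energy, in the gas phase, at B3LYP-D3(BJ)/def2-SVP. The charges are IAO charges and the bond orders are of Wiberg's kind, in the IAO basis.

How far is B3 from C7, and how firmly does B3 still hold Cl2? 2% into the stretch of the path in which the bonds change, the electronic energy at B3LYP-D3(BJ)/def2-SVP in the gas phase stands at 6.1 kcal/mol above the complex of the two partners; C7-B3 is 2.43 Å long (bond order 0.10), C6-Cl2 is 2.89 Å long (0.01), B3-Cl2 is 1.82 Å long (1.07).

Where on this path does the saddle lie? The transition state lies at 33% of the stretch of the path in which the bonds change. How do the three bonds stand against one another there? C7-B3 is further along than C6-Cl2 at the transition state. At the transition state, B3-Cl2 is less advanced than C7-B3. The blind forecast that the transition state would be central does not hold: judged by how far the bond changes have come, the transition state is early.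

How high is that saddle? The calculation gives a barrier in electronic energy above the complex of the two partners at ωB97M-V/def2-TZVP//B3LYP-D3(BJ)/def2-SVP in the gas phase that comes to 22.4 kcal/mol. Beside it stands a barrier in electronic energy above the complex of the two partners at B3LYP-D3(BJ)/def2-SVP in the gas phase that comes to 20.3 kcal/mol. The blind forecast of 30.0 kcal/mol for the barrier in electronic energy above the complex of the two partners at B3LYP-D3(BJ)/def2-SVP in the gas phase came out 9.7 kcal/mol too high.

Do the two bonds at Cl2 move apart from each other or as a pair? Along the path B3-Cl2 and C6-Cl2 change together. On the sequence at boron, the blind forecast that C7-B3 would change before B3-Cl2 along the path has the numbers leaning in its favour: they put C7-B3 ahead, though not by enough on every measure for a firm call. How many stages does the path have? The forecast that the path would run in one stage holds: the path has a single stage.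

What has become of Cl2 and B3 beyond the saddle? 76% into the stretch of the path in which the bonds change, the electronic energy at B3LYP-D3(BJ)/def2-SVP in the gas phase stands at 7.0 kcal/mol below the complex of the two partners; C7-B3 is 1.59 Å long (bond order 0.95), C6-Cl2 is 1.78 Å long (0.98), B3-Cl2 is 2.58 Å long (0.16). The point at 76% of that stretch is not the path's end: its energy stands 6.0 kcal/mol above the minimum at the product end of the path. In the calculation the step has a reaction energy of -13.0 kcal/mol in electronic energy between the minima at the two ends of the path at B3LYP-D3(BJ)/def2-SVP in the gas phase.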